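How far along its path does the saddle point of this step lie, and where does that place the step among its like?

Let us stand at the reactant end of the path, where every bond is exactly as drawn, and read the change off the labelled reaction: `CC(=O)OC[C:3](COC/[CH:4]=[CH:6]/[CH:7]=[CH2:2])=[CH2:8]>>CC(=O)OC[C@@:3]12COC[C@@H:4]1[CH:6]=[CH:7][CH2:2][CH2:8]2`.

As drawn, from left to right, this step is an intramolecular Diels-Alder reaction.

Take the reactant atom by atom. It is one open chain, so both reacting parts belong to a single molecule. At one end of the chain lies the diene, the four carbons C2, C7, C6 and C4. C2 is a terminal methylene carbon, double-bonded to C7. C7 is singly bonded to C6, and C6 is double-bonded to C4. C6 and C7 each carry one hydrogen. C4 carries one hydrogen and a methylene group, and that methylene is bonded to an ether oxygen.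

From the oxygen a second methylene runs on to C3. C3 and C8 make up the alkene. C8 is its methylene end, with two hydrogens and nothing else. C3 has no hydrogen: besides the methylene of the tether, it bears an acetoxymethyl group, a methylene bonded to the oxygen of an acetate ester. Three atoms therefore link C4 to C3: methylene, oxygen, methylene.

Now the bonds that change. Two bonds form. C2-C8 forms between the two methylene ends, and C4-C3 forms between the two carbons that hold the tether. No bond breaks outright, but four bonds change their order. C7-C6 rises to a double bond. C2-C7 drops to a single bond. C6-C4 drops to a single bond. C8-C3 drops to a single bond.

The product is bicyclic: a six-membered carbocycle shares one bond with a five-membered ring that holds the ether oxygen. The shared bond is the new bond C4-C3. In the product C3 is bonded to four carbons: C4, C8, the tether methylene and the methylene of the acetoxymethyl group. C4 keeps its hydrogen and is bonded to C3, C6 and the other tether methylene. The double bond of the product lies between C6 and C7, and the drawing fixes the configuration at both C3 and C4. The acetate ester and the ether oxygen appear in none of the bonds that change.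

Counted from the minimum at the reactant end of the path, the energies are electronic, at B3LYP-D3(BJ)/def2-SVP in the gas phase; how far a bond has come is measured by the share made of its change in Wiberg bond order from end to end of the path. 16.7 kcal/mol up to the saddle point, -40.9 kcal/mol from end to end of the path. At the saddle point C2-C8 measures 2.19 Å (bond order 0.40) and C4-C3 measures 2.35 Å (bond order 0.28). On the mean the two forming bonds have come 34% of their way at the saddle point; the 166 steps of its class computed alike show a median of 35%, eight of ten between 33% and 38%: this step lies at the lower edge of that span, within a point of its end. Of these steps the half with a reaction energy of -36.3 kcal/mol or under has its saddle points at a median of 34%, the other half at 37%: in this class the bonds have come less far at the saddle points of the more downhill steps; this step is of the more downhill half. Its class beside two others computed alike, in the order of their median reaction energies; each gives that median and the median of how far the bonds have come at the saddle points: this step's own class, 166 steps: -36.3 kcal/mol, 35%; 45 steps of the kind a 1,3-dipolar cycloaddition of an azimine to an alkene: -26.9 kcal/mol, 39%; 49 steps of the kind a loss of carbon monoxide from a pyrrole-2,3-dione to an imidoylketene: +39.7 kcal/mol, 75%. Within 3 points of the median of this step's class: there lie eight of ten or more of its steps, and so much a next step of the class has to allow for; less far the more downhill that next step is. At the more reliable ωB97M-V/def2-TZVP the median reaction energy for the loss of carbon monoxide from a pyrrole-2,3-dione to an imidoylketene would be about +31 kcal/mol in place of +39.7 kcal/mol.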